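In the reaction as drawn, `CO[Si:6]OC.Fc1cc(F)cc([SiH3:2])c1>>CO[SiH:6](OC)[SiH2:2]c1cc(F)cc(F)c1`, Si6 stands between two methoxy groups: each oxygen links it to a methyl group, and Si6 carries no hydrogen. Si2 is bonded to a benzene ring with two fluorine atoms, each meta to Si2, and it holds three hydrogens, one of them H2. In the product, Si6 bears both methoxy groups, Si2 and the former H2, while Si2 keeps the ring and its two remaining hydrogens. As drawn, from left to right, this step is an insertion of a silylene into the Si-H bond of a hydrosilane. Three bonds change: Si6-Si2 forms, Si6-H2 forms and Si2-H2 breaks.

The saddle point of this step and the minima on both sides were optimised at B3LYP-D3(BJ)/def2-SVP, and every other level enters as a single point on those geometries. How high is the barrier at the level of the optimisation? What does each single point give for the same saddle point? And what energy separates the two sides of the reaction? Unless something else is named, barriers are counted from the separated molecules and given in electronic energy, in the gas phase, at B3LYP-D3(BJ)/def2-SVP. Passage over the saddle point costs a barrier of 22.7 kcal/mol above the separated molecules, in electronic energy at B3LYP-D3(BJ)/def2-SVP in the gas phase. The first of the single points yields a barrier of 28.4 kcal/mol above the separated molecules, in electronic energy at B3LYP/def2-SVP//B3LYP-D3(BJ)/def2-SVP in the gas phase. The second single point yields a barrier of 17.3 kcal/mol above the separated molecules, in electronic energy at PBE0-D3(BJ)/def2-SVP//B3LYP-D3(BJ)/def2-SVP in the gas phase.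

Now the two sides of the reaction, the starting molecules and the product. For this pair the calculation finds a reaction energy of -28.2 kcal/mol between the separate, relaxed molecules of the two sides, in electronic energy at B3LYP-D3(BJ)/def2-SVP in the gas phase. The first single point gives a reaction energy of -22.7 kcal/mol between the separate, relaxed molecules of the two sides, in electronic energy at B3LYP/def2-SVP//B3LYP-D3(BJ)/def2-SVP in the gas phase. From the second comes a reaction energy of -32.7 kcal/mol between the separate, relaxed molecules of the two sides, in electronic energy at PBE0-D3(BJ)/def2-SVP//B3LYP-D3(BJ)/def2-SVP in the gas phase.

There remain the shifts of the barrier, taken against the level of the optimisation and in the same sequence of single points. At B3LYP-D3(BJ)/def2-SVP, in electronic energy, the D3(BJ) dispersion term lowers the barrier, counted from the separated molecules, by 5.7 kcal/mol. For the second single point, going from B3LYP-D3(BJ)/def2-SVP to PBE0-D3(BJ)/def2-SVP//B3LYP-D3(BJ)/def2-SVP, in electronic energy in the gas phase, lowers the barrier, counted from the separated molecules, by 5.4 kcal/mol.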